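A: Start with `NC(=O)/[C:7]([CH:10]=[CH2:6])=[CH:2]/[CH:5]=[CH:11]\[CH3:4]`. C4 is a methyl carbon at one end of the chain; it carries H4 and is joined to C11. C11 is double-bonded to C5, C5 is joined to C2, and C2 is double-bonded to C7. C7 bears two groups: the amide and a vinyl group, in which C10 is double-bonded to C6.

B: Which atoms can take H4?

A: Two of them: C7 itself, or the vinyl end C6. Both paths start from the same reactant, and both take H4 off C4. Landing on C7 gives the one-five hydrogen shift, `C=C/[C:7](C(N)=O)=[CH:2]\[CH:5]=[CH:11]/[CH3:4]>>C=C[C@H:7](C(N)=O)/[CH:2]=[CH:5]\[CH:11]=[CH2:4]`. H4-C4 breaks and H4-C7 forms. C4-C11 and C5-C2 each rise to a double bond, while C11-C5 and C2-C7 each drop to a single bond. C7 then bears the former H4, the amide, the vinyl group and the chain.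

B: And the other way?

A: Landing on C6 gives the one-seven hydrogen shift, `NC(=O)/[C:7]([CH:10]=[CH2:6])=[CH:2]/[CH:5]=[CH:11]\[CH3:4]>>NC(=O)[C:7](=[CH:10]/[CH3:6])/[CH:2]=[CH:5]\[CH:11]=[CH2:4]`. H4-C4 breaks here too, and H4-C6 forms. C4-C11 and C5-C2 again rise to a double bond, and C11-C5 and C2-C7 drop to a single bond. In addition, C7-C10 rises to a double bond and C10-C6 drops to a single bond. C6 becomes a methyl carbon, and C7 keeps one double bond, now to C10.

B: What would one guess from the drawings alone?

A: The forecaster reasoned that C7 would be a poor landing place for H4 because the amide and the vinyl group already stand on it. It expected little pull from the one-five product, with the amide out of conjugation. The forecaster thought that the longer chain would reach its helical arrangement with ease. In the forecaster's view C6 would be an open terminal target, and the conjugated product should help the transition state along. The forecaster expected that the one-seven path would have the lower barrier, by a clear margin.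

B: Then the calculation.

A: Unless the sentence names something else, read every energy as electronic energy at ωB97M-V/def2-TZVP on geometries from B3LYP-D3(BJ)/def2-SVP in the gas phase and every barrier as measured from the reactant at its lowest located minimum. On the order of the two paths, the blind forecast that the one-seven hydrogen shift to EZ-alkenes path would have the lower barrier holds: the barrier in electronic energy above the reactant at its lowest located minimum at ωB97M-V/def2-TZVP//B3LYP-D3(BJ)/def2-SVP in the gas phase on the one-five hydrogen shift to Z-alkene path, 41.1 kcal/mol, is higher than that on the one-seven hydrogen shift to EZ-alkenes path, 27.3 kcal/mol. The blind forecast of 8.0 kcal/mol for the gap by which the one-seven hydrogen shift to EZ-alkenes path would lie below the other, both barriers taken in electronic energy above the reactant at its lowest located minimum at ωB97M-V/def2-TZVP//B3LYP-D3(BJ)/def2-SVP in the gas phase, came out 5.8 kcal/mol too small.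

B: Where does that leave the pair?

A: The one-seven hydrogen shift to EZ-alkenes path is favoured over the one-five hydrogen shift to Z-alkene path, of the paths computed. In numbers, the barrier in electronic energy above the reactant at its lowest located minimum at ωB97M-V/def2-TZVP//B3LYP-D3(BJ)/def2-SVP in the gas phase of the one-five hydrogen shift to Z-alkene path lies 13.8 kcal/mol above that of the one-seven hydrogen shift to EZ-alkenes path.

B: What do the two transition states look like? Begin with how far the bonds have come.

A: The bond orders are of Wiberg's kind, in the IAO basis and the charges are IAO charges, at B3LYP-D3(BJ)/def2-SVP. The transition state is central in both paths. For the new bond to C6, H4-C6 has covered 47% of the way to its product bond order at the transition state of the one-seven hydrogen shift to EZ-alkenes path, and H4-C4 and H4-C6 are about equally far along at the transition state of the one-seven hydrogen shift to EZ-alkenes path. For the new bond to C7, H4-C7 has covered 47% of the way to its product bond order at the transition state of the one-five hydrogen shift to Z-alkene path.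

B: And the bond that both paths break?

A: The two paths are about the same in the share of its change in bond order that H4-C4 has made, the charge on H4 and the charge on C4, all at the transition state.

B: What about the atoms that take H4?

A: At their transition states the two paths show -0.33 e on C6 at the transition state of the one-seven hydrogen shift to EZ-alkenes path and -0.12 e on C7 at the transition state of the one-five hydrogen shift to Z-alkene path. The one-five transition state is s-trans: the carbonyl group on C7 has its oxygen on the side of its bond to C7 away from the double bond C2-C7.

B: How do the two products stand against the reactant?

A: The reaction energy in electronic energy between the reactant and the product, each at its lowest located minimum at ωB97M-V/def2-TZVP//B3LYP-D3(BJ)/def2-SVP in the gas phase on the one-seven hydrogen shift to EZ-alkenes path, -1.8 kcal/mol, is lower than that on the one-five hydrogen shift to Z-alkene path, 5.2 kcal/mol.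

B: And the barriers on the method used for the geometries?

A: The barrier in electronic energy above the reactant at its lowest located minimum at B3LYP-D3(BJ)/def2-SVP in the gas phase on the one-seven hydrogen shift to EZ-alkenes path, 21.6 kcal/mol, is lower than that on the one-five hydrogen shift to Z-alkene path, 39.6 kcal/mol.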